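The forecaster saw the two drawn structures, the list of bonds that change, the method and the medium; it saw no energy, no distance and no bond order. The reactant is `C/C=C(/O)[C@@H](C)C=O` and the product is `C/C=C(\O)[C@@H](C)C=O`, and with labels the step is `C/[CH:4]=[C:6](/O)[C@@H:8](C)[CH:3]=O>>C[C@@H:4]([CH:3]=O)/[C:6](O)=[CH:8]/C`. In the reactant the formyl carbon C3 is bonded to C8, a carbon that also carries a methyl group. C8 is bonded to C6, the carbon with the hydroxyl group, and C6 is doubly bonded to C4, which carries the other methyl group. In the step C3-C4 forms and C8-C3 breaks. As drawn, C8-C6 rises to a double bond and C6-C4 drops to a single bond. The formyl group thus moves from one end of a three-carbon chain to the other, and the reacting atoms C3, C4, C6 and C8 form a ring of four atoms at the transition state.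

The forecaster reasoned that reactant and product have the same connectivity, each end of the chain bearing one methyl group. It reasoned that the formyl group merely swaps ends. A shift of this kind should pass through a nearly symmetric arrangement, with C3 expected at about equal distances from C4 and C8. The forecaster thought that the hydroxyl oxygen on C6 could feed electron density into the chain while C3 is partly bonded to both ends. It thought that the formyl carbonyl group could take up density as well, and that both effects would soften the cost. The forecaster argued that the old carbon-carbon bond would have to stretch a good deal before the new bond could repay anything. It judged that the overlap in the bridging arrangement would be poor. The migration was therefore expected to remain demanding, with both partial bonds stretched alike and the transition state central.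

The geometry comes before the energy. At its two ends the path has normal single bonds to the formyl carbon: the optimised structures show a C8-C3 distance of 1.52 Å at the reactant end of the path and a C3-C4 distance of 1.52 Å at the product end of the path. At the saddle point the forming bond is found with a C3-C4 distance of 2.00 Å at the transition state. The forecast of 2.15 Å for C3-C4 is 0.15 Å longer than the calculated value and counts as a hit. The breaking bond is located with a C8-C3 distance of 1.99 Å. For this second contact, the forecast of 2.15 Å for C8-C3 is 0.16 Å longer than the calculated value.

How far the bonding has changed is a matter of bond orders, and here bond orders are Wiberg bond orders in the IAO basis and charges are IAO charges. The two contacts of the formyl carbon have a C3-C4 bond order of 0.47 at the transition state and a C8-C3 bond order of 0.48. Along the chain the calculation finds a C8-C6 bond order of 1.21 and a C6-C4 bond order of 1.21. Expressed as progress, C3-C4 has covered 47% of the way to its product bond order, and C8-C3 has covered 50% of the way to its product bond order. The same analysis yields a synchronicity of 0.97 at the transition state. On the place of the saddle point along the path, the blind forecast that the transition state would be central holds: this is a central transition state.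

The energy remains. As a convention, the level is B3LYP-D3(BJ)/def2-SVP in the gas phase and the energies are given in electronic energy, unless something else is named; a barrier is counted from the minimum at the reactant end of the path. The two minima are separated by a reaction energy of -4.6 kcal/mol in electronic energy between the minima at the two ends of the path at B3LYP-D3(BJ)/def2-SVP in the gas phase. The climb to the four-membered arrangement comes out as a 47.5 kcal/mol barrier in electronic energy above the minimum at the reactant end of the path at B3LYP-D3(BJ)/def2-SVP in the gas phase. Against this value, the blind forecast of 38.0 kcal/mol for the barrier in electronic energy above the minimum at the reactant end of the path at B3LYP-D3(BJ)/def2-SVP in the gas phase lies 9.5 kcal/mol under the calculated value.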